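The diene partner `N#C[c:4]1[cH:2][cH:1]o[cH:7]1` is a five-membered ring with one oxygen atom. That oxygen is flanked by C1 and C7, each of which carries a hydrogen. The cyano group sits on C4, which is bonded to C7 on one side and to C2 on the other. C1 is bonded to C2 and has no substituent next to it. The other partner, `C[N:5]=[O:8]`, offers a nitrogen-oxygen double bond, N5-O8, with a methyl group on N5.

The two ring carbons next to oxygen can each bond to one end of N5-O8, so a bicyclic product closes in which the ring oxygen becomes a bridge. The fork lies in which end goes where. On the two para paths C1-N5 forms and C7-O8 forms, as in `N#C[c:4]1[cH:2][cH:1]o[cH:7]1.C[N:5]=[O:8]>>C[N:5]1[C@@H:1]2O[C@@H:7]([C:4](C#N)=[CH:2]2)[O:8]1`. On the meta path the pairing is turned round: C7-N5 forms and C1-O8 forms, giving `CN1O[C@@H]2C=C(C#N)[C@H]1O2`. The para pairing is followed in an exo and an endo arrangement, with products `CN1O[C@H]2O[C@@H]1C=C2C#N` and `CN1O[C@@H]2O[C@H]1C=C2C#N`, and the meta pairing in the endo arrangement only. The para products are drawn as mirror images, but each path gives both enantiomers. In each case the reacting atoms form a ring of six atoms at the transition state.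

From the structures alone, the forecaster reasoned that the cyano group would deplete the neighbouring C7 and that C1 would remain the more nucleophilic terminus. The forecaster judged nitrogen to be the more electrophilic end of the nitroso group, so the pairing of C1 with N5 was expected to be the better match. The meta pairing should then cost more at the transition state, and the forecaster expected that both para paths would lie below it. Between the two para arrangements the forecaster thought that the endo orientation would bring the methyl group toward the ring and, mistakenly, toward its oxygen (endo in fact points the methyl away from the ring oxygen), and on that premise it reasoned that exo para would be slightly lower.

Geometry comes before energy. As a convention, by bond order is meant the Wiberg bond order in the IAO basis, by charge the IAO charge, at B3LYP-D3(BJ)/def2-SVP. The optimised saddle point has C1-N5 at 1.73 Å and C7-O8 at 2.16 Å at the transition state of the exo para path, and C1-N5 is further along than C7-O8 at the transition state of the exo para path. Its endo counterpart shows C1-N5 at 1.69 Å and C7-O8 at 2.03 Å at the transition state of the endo para path; here too, at the transition state of the endo para path, C1-N5 is further along than C7-O8. With the pairing reversed, the calculation finds C7-N5 at 1.60 Å and C1-O8 at 2.00 Å at the transition state of the endo meta path, and C7-N5 is further along than C1-O8 at the transition state of the endo meta path. In all three the bond to nitrogen is the one named. As to where each saddle point lies between the two sides, the transition state of the exo para path is central, the transition state of the endo para path is central, and the transition state of the endo meta path is late.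

The charges on the oxygen end can be set side by side: the computed structures carry O8 with a charge of -0.37 e at the transition state of the exo para path, O8 with a charge of -0.37 e at the transition state of the endo para path and O8 with a charge of -0.36 e at the transition state of the endo meta path.

Now the energies, with one convention: unless something else is named, an energy here is an electronic energy at ωB97M-V/def2-TZVP on geometries from B3LYP-D3(BJ)/def2-SVP in the gas phase, and a barrier is counted from the separated molecules. On the sequence of the three barriers, the blind forecast that the barriers would rise in the order the exo para path, the endo para path and the endo meta path does not hold: in rising order of the barrier in electronic energy above the separated molecules at ωB97M-V/def2-TZVP//B3LYP-D3(BJ)/def2-SVP in the gas phase: the endo meta path, 18.6 kcal/mol; the endo para path, 21.0 kcal/mol; the exo para path, 25.0 kcal/mol. The series spans a range of 6.4 kcal/mol between the lowest and the highest value of the barrier in electronic energy above the separated molecules at ωB97M-V/def2-TZVP//B3LYP-D3(BJ)/def2-SVP in the gas phase in the series. For the two endo paths, which differ in the pairing of the ends, the barrier in electronic energy above the separated molecules at ωB97M-V/def2-TZVP//B3LYP-D3(BJ)/def2-SVP in the gas phase of the endo meta path lies 2.4 kcal/mol below that of the endo para path. The verdict of the calculation is that the endo meta path is favoured over the endo para path, of the paths computed.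

The geometry's own level gives a second set of barriers: an 18.6 kcal/mol barrier in electronic energy above the separated molecules at B3LYP-D3(BJ)/def2-SVP in the gas phase on the exo para path, a 15.6 kcal/mol barrier in electronic energy above the separated molecules at B3LYP-D3(BJ)/def2-SVP in the gas phase on the endo para path and a 12.1 kcal/mol barrier in electronic energy above the separated molecules at B3LYP-D3(BJ)/def2-SVP in the gas phase on the endo meta path. What remains is the energy of the products, which reads, in rising order of the reaction energy in electronic energy between the separate, relaxed molecules of the two sides at ωB97M-V/def2-TZVP//B3LYP-D3(BJ)/def2-SVP in the gas phase: the endo meta path, -6.0 kcal/mol, and the endo para path, -5.9 kcal/mol, and the exo para path, -5.9 kcal/mol, about the same.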